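The question is which bonds change in the step `CC[C:9](C)=[N+:8]=[N-:3].O=C(C(F)(F)F)[CH:4]=[CH2:5]>>CC[C@@:9]1(C)[N:8]=[N:3][CH2:5][C@@H:4]1C(=O)C(F)(F)F`, and how high its barrier is. Two bonds form in the same step, C9-C4 and N3-C5, and C9-N8 and C4-C5 drop to single bonds. N8-N3 is drawn as a double bond on both sides of the arrow.

In `CC[C:9](C)=[N+:8]=[N-:3]`, C9 carries a methyl and an ethyl group and has a double bond to N8, which bears the formal positive charge. N3 stands at the end of this three-atom chain and bears the formal negative charge. In `O=C(C(F)(F)F)[CH:4]=[CH2:5]`, the carbon-carbon double bond joins C4 and C5. C5 is the terminal methylene end, and C4 carries one hydrogen and the trifluoroacetyl group, a carbonyl carbon with a trifluoromethyl group on it. The labels give the pairing: C9, the carbon end of the diazo chain, bonds to C4, the alkene carbon next to the carbonyl, and N3, the nitrogen end, bonds to C5.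

At the saddle point the reacting atoms C9, N8, N3, C5 and C4 form a ring of five atoms, and the carbonyl of the trifluoroacetyl group is s-cis to the reacting C4-C5 double bond.

The product `CC[C@@:9]1(C)[N:8]=[N:3][CH2:5][C@@H:4]1C(=O)C(F)(F)F` has a five-membered ring. In it C9 carries the methyl and ethyl groups and is bonded to N8 and C4. N8 and N3 are joined by a double bond, N3 is bonded to C5, and C5 is now a ring methylene. C4 carries the trifluoroacetyl group and is bonded to C5 and C9. C9 and C4 are both stereocentres as drawn, and the formal charges on N8 and N3 are gone.

Energies are electronic, at B3LYP-D3(BJ)/def2-SVP; the barrier is counted from the complex of the two partners; each number in a solvent rests on single points at the gas-phase geometries and is set against the gas phase; 0.5 kcal/mol or less counts as about the same. For this ring closure the calculation arrives at a barrier of 9.2 kcal/mol in the gas phase. For acetonitrile, the conductor-like model lowers the barrier by 1.2 kcal/mol; SMD lowers it by 1.3 kcal/mol. For toluene, the conductor-like model lowers the barrier by 0.7 kcal/mol; SMD lowers it by 0.5 kcal/mol: the second counts as about the same as in the gas phase. In the conductor-like model the barrier comes out about the same in acetonitrile and in toluene: 0.5 kcal/mol apart. By charge is meant the IAO charge. The labelled atoms are C9, N8 and N3 of the diazo compound and C4 and C5 of the alkene, and at them C9-C4 and N3-C5 form and C9-N8 and C4-C5 drop to single bonds. At the transition state the labelled atoms bear about as much charge, signs aside, as at the reactant end of the path. Take 100 steps computed alike whose labelled atoms bear about as much charge, signs aside, at the transition state: acetonitrile in the conductor-like model lowers the barrier in 51 of them, leaves it about the same in 33 and raises it in 16; this step is among the 51 with the lower barrier; in SMD acetonitrile lowers this step's barrier.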